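Let us write the 3-cyanophenyl member on the board and walk along its chain: `C[C:6]([CH3:4])=[C:5](C)[CH-:3][N+:8]#[C:10]c1cccc(C#N)c1`. C6 holds two methyl carbons, and one of them, C4, carries H4. C6 is double-bonded to C5. C5 bears a methyl group of its own and is joined to C3, a carbon with one hydrogen and a negative formal charge. C3 is joined to N8, which has a positive formal charge and a triple bond to C10. On C10 sits the aryl ring.

Three further reactants go up beside it: `C[C:6]([CH3:4])=[C:5](C)[CH-:3][N+:8]#[C:10]c1ccc(Br)cc1`, `C[C:6]([CH3:4])=[C:5](C)[CH-:3][N+:8]#[C:10]c1cccc(F)c1` and `C[C:6]([CH3:4])=[C:5](C)[CH-:3][N+:8]#[C:10]c1c(F)c(F)c(F)c(F)c1F`. All four share the chain from C4 to C10, methyl groups included. What varies is the group on C10.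

Now we draw what happens, with the 3-cyanophenyl member as our example: `C[C:6]([CH3:4])=[C:5](C)[CH-:3][N+:8]#[C:10]c1cccc(C#N)c1>>C[C:6](=[CH2:4])/[C:5](C)=[CH:3]\[N:8]=[CH:10]\c1cccc(C#N)c1`. H4 leaves C4 and ends up on C10: H4-C4 breaks and H4-C10 forms. One bond forms and one breaks, both to the same hydrogen. In the same step C4-C6 rises to a double bond, C5-C3 rises to a double bond, and C6-C5 drops to a single bond. In the product, C3 and N8 carry no formal charge, and C10 bears the former H4, the ring and a double bond to N8. These changes are common to all four members.

The group that differs sits directly on the carbon that takes up H4, at the opposite end of the chain from C4. Let us sort the rings as drawn. In the 3-cyanophenyl and 3-fluorophenyl members, one substituent stands meta to the ring carbon bonded to C10: a cyano group in one, a fluorine in the other. The 4-bromophenyl member also has one substituent, a bromine, para to that ring carbon. In these three, both ortho carbons carry hydrogen. The pentafluorophenyl member forms a group of its own, with fluorine on all five remaining ring carbons, the two ortho carbons among them.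

Two questions now stand on the board. How high is the climb from each reactant to its saddle point? And which other quantity changes from member to member along with that climb?

Before any number, we fix our terms. What follows is electronic energy at ωB97M-V/def2-TZVP on geometries from B3LYP-D3(BJ)/def2-SVP in the gas phase, with each barrier counted from the reactant at its lowest located minimum, wherever nothing else is named.

So, how high is each climb? In rising order of the barrier in electronic energy above the reactant at its lowest located minimum at ωB97M-V/def2-TZVP//B3LYP-D3(BJ)/def2-SVP in the gas phase: the pentafluorophenyl member, 13.0 kcal/mol; the 3-fluorophenyl member, 14.5 kcal/mol, and the 4-bromophenyl member, 14.7 kcal/mol, and the 3-cyanophenyl member, 14.8 kcal/mol, about the same. We note beside these values a range of 1.8 kcal/mol between the lowest and the highest value of the barrier in electronic energy above the reactant at its lowest located minimum at ωB97M-V/def2-TZVP//B3LYP-D3(BJ)/def2-SVP in the gas phase in the series.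

We take the other quantities one at a time, beginning at the far end of the path. How does the product stand against the reactant in each member? In rising order of the reaction energy in electronic energy between the reactant and the product, each at its lowest located minimum at ωB97M-V/def2-TZVP//B3LYP-D3(BJ)/def2-SVP in the gas phase: the pentafluorophenyl member, -28.8 kcal/mol, and the 3-fluorophenyl member, -28.7 kcal/mol, and the 3-cyanophenyl member, -28.2 kcal/mol, and the 4-bromophenyl member, -28.2 kcal/mol, about the same.

With the energies written down, we turn to the saddle point itself and the hydrogen in transit. We need one more convention for that. By bond order is meant the Wiberg bond order in the IAO basis, by charge the IAO charge, at B3LYP-D3(BJ)/def2-SVP.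

Which of H4-C4 and H4-C10 has come further in each member? We begin with the cyano ring. H4-C4 has made 39% of its change in bond order at the transition state of the 3-cyanophenyl member, and H4-C10 has made 38% of its change in bond order. At the transition state of the 3-cyanophenyl member, H4-C4 and H4-C10 are about equally far along. Moving along the board, H4-C4 and H4-C10 are about equally far along at the transition state of the 4-bromophenyl member, and H4-C4 and H4-C10 are about equally far along at the transition state of the 3-fluorophenyl member. Now the ring with five fluorines: H4-C4 has made 41% of its change in bond order at the transition state of the pentafluorophenyl member, and H4-C10 has made 39% of its change in bond order. For this ring as well, at the transition state of the pentafluorophenyl member, H4-C4 and H4-C10 are about equally far along.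

Where on the path does each saddle point stand? For the three rings with one substituent, the transition state of the 3-cyanophenyl member is early, the transition state of the 4-bromophenyl member is early, and the transition state of the 3-fluorophenyl member is early. The fourth ring gets its own line: the transition state of the pentafluorophenyl member is central.

How long is the stretched bond to the departing carbon? The optimised structures have an H4-C4 distance of 1.28 Å at the transition state of the 3-cyanophenyl member and an H4-C4 distance of 1.28 Å at the transition state of the 4-bromophenyl member. Beside those we write an H4-C4 distance of 1.28 Å at the transition state of the 3-fluorophenyl member and an H4-C4 distance of 1.28 Å at the transition state of the pentafluorophenyl member.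

That leaves the charges, atom by atom, and we start with the hydrogen in transit. The calculation places 0.12 e on H4 at the transition state of the 3-cyanophenyl member, 0.12 e on H4 at the transition state of the 4-bromophenyl member and 0.12 e on H4 at the transition state of the 3-fluorophenyl member. The fourth entry is 0.13 e on H4 at the transition state of the pentafluorophenyl member.

Then we look at the carbon that bears the varied ring. Here the saddle points carry 0.00 e on C10 at the transition state of the 3-cyanophenyl member, 0.00 e on C10 at the transition state of the 4-bromophenyl member and 0.00 e on C10 at the transition state of the 3-fluorophenyl member. To complete the column we add -0.01 e on C10 at the transition state of the pentafluorophenyl member.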